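A: Here is the step: `[Au+:1]<-1(<-[C:2](c2cn([C@@H]3N([C@H](CO)C[C@H]3O)C(OC(C)(C)C)=O)c(nc2[NH2:5])=O)#[C:3]1C)<-[P:4](C)(C)C>>[Au:1](<-[P:4](C)(C)C)[C:2]1c2cn(c(=O)nc2[NH2+:5][C:3]=1C)[C@H]1[C@@H](C[C@H](N1C(=O)OC(C)(C)C)CO)O`

B: Walk it from the tert-butyl end to the metal.

A: The tert-butyl group sits on a carbamate, whose carbonyl carbon is bonded to the nitrogen of a pyrrolidine ring. That ring carries a hydroxymethyl group and a hydroxyl group, and a ring carbon next to its nitrogen is bonded to a ring nitrogen of a pyrimidinone. The pyrimidinone carries the amino group N5 and, on the neighbouring carbon, the alkyne C2-C3, with a methyl group on C3. That alkyne holds Au1 side-on. In the starting complex Au1 holds trimethylphosphine.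

B: What goes on at that alkyne?

A: What happens here is the closure of a five-membered ring by a neighbouring heteroatom on a gold-bound alkyne. In the drawing C3-N5 forms, and Au1-C3 breaks.

B: And the figures?

A: The origin of both energies and geometries is OrbMol v2, a neural network potential. The complex carries a single positive charge in all, with no counterion.

B: The forecaster saw the structures, the type of step, the method and a remark on the start, and no number. The forecaster took the gold centre, held by a strongly donating phosphine, as a moderate activator of the side-on alkyne, and pictured gold slipping toward C2 as N5 came in on C3. It judged N5 a poor nucleophile, its lone pair spread into the electron-poor pyrimidinone ring and lying perpendicular to the ring plane, while the alkyne lay in that plane. It reasoned that reaching C3 meant twisting and pyramidalising the amino group, and that the ring closure had to bend the linear alkyne sharply. It judged that with no base present the proton stayed on N5, leaving a localised charge on a tetrahedral ammonium-like centre and no aromatic gain in the new ring. The new carbon-nitrogen sigma bond and the firm bond from gold to C2 won back only part of that cost, so it pictured a clearly uphill step. From that uphill step the forecaster expected a late saddle point, with C3-N5 well formed but still long and Au1-C3 well stretched.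

A: And the energies?

B: OrbMol v2 approximates ωB97M-V/def2-TZVPD, and a small network trained at that level on like steps corrected its electronic energies. Zero-point energy is left out of the electronic energies. Numbers mean gas-phase electronic energy, counted from the first minimum. The step passes a saddle point 20.7 kcal/mol above the start. The barrier is that of one initial conformer. Counted from the start, the final form is 3.7 kcal/mol higher.

A: How did the forecast do on those figures?

B: The forecast of 24.0 kcal/mol for the barrier came out 3.3 kcal/mol too high. On end minus start the forecaster gave 13.0 kcal/mol, which is 9.3 kcal/mol too high.

A: What of the bond being made and the bond being given up?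

B: C3-N5 is 2.22 Å at the top and 1.53 Å at the finish. Au1-C3 goes from 2.29 Å at the outset to 2.91 Å at the top and to 3.15 Å at the finish.

A: And C2, which keeps the metal?

B: Au1-C2 reads 2.11 Å at the top, against 2.29 Å at the outset and 2.07 Å at the finish. C2-C3 reads 1.27 Å at the top, against 1.23 Å at the outset and 1.34 Å at the finish. At the top the angle Au1-C2-C3 comes to 117°; it is 75° at the outset and 134° at the finish. The angle P4-Au1-C2 is 173° at the top and 172° at the finish.

A: Then the two distances the forecaster named?

B: For C3-N5 at the transition state the guess was 1.80 Å, 0.42 Å too short. The guess of 2.80 Å for Au1-C3 at the saddle was 0.11 Å too short.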